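Student: For the step `C[S@@:3]([CH2:7][CH:5]=[CH2:1])=[N:6]S(=O)(=O)c1ccc([N+](=O)[O-])cc1>>C[S:3][N:6](S(=O)(=O)c1ccc([N+](=O)[O-])cc1)[CH2:1][CH:5]=[CH2:7]`, how high is the barrier, and how much does that number depend on the level of theory?

Tutor: Start with the bonds that have to be made and broken: C1-N6 forms and C7-S3 breaks. Now read the labels along the reacting atoms. In the reactant they make an unbranched chain, N6, S3, C7, C5, C1, with N6 doubly bonded to S3 and a double bond at the far end between C5 and C1. The new bond joins the two ends of that chain. The three carbons also swap their pattern of bonds: C1-C5 drops to a single bond and C5-C7 rises to a double bond. C7 is now the terminal methylene, and C1 is the carbon that sits on N6. S3 stays bonded to N6, with S3-N6 dropping to a single bond, and keeps its methyl group, and N6 keeps the nitrophenylsulfonyl group. As drawn, from left to right, this step is a [2,3] rearrangement of an allyl sulfilimine to an N-allyl sulfenamide.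

The saddle point and the minima on both sides were optimised at B3LYP-D3(BJ)/def2-SVP. The other three levels, M06-2X/def2-TZVP, ωB97M-V/def2-TZVP and ωB97X-D/6-311+G(d,p), are single points on those structures. Any barrier we quote for this step belongs to a level, and each number below comes with its name. So there are two questions to take in turn. How far does the barrier shift at each of the other levels? And what is the barrier at each one?

Unless something else is named, barriers are counted from the reactant at its lowest located minimum and given in electronic energy, in the gas phase, at B3LYP-D3(BJ)/def2-SVP.

Take the shifts one level at a time, beginning with the first of the three. Going from B3LYP-D3(BJ)/def2-SVP to M06-2X/def2-TZVP//B3LYP-D3(BJ)/def2-SVP, in electronic energy in the gas phase, raises the barrier, counted from the reactant at its lowest located minimum, by 11.0 kcal/mol. Next, keeping that basis set and taking another functional, going from B3LYP-D3(BJ)/def2-SVP to ωB97M-V/def2-TZVP//B3LYP-D3(BJ)/def2-SVP, in electronic energy in the gas phase, raises the barrier, counted from the reactant at its lowest located minimum, by 12.5 kcal/mol. With another functional and another basis set, going from B3LYP-D3(BJ)/def2-SVP to ωB97X-D/6-311+G(d,p)//B3LYP-D3(BJ)/def2-SVP, in electronic energy in the gas phase, raises the barrier, counted from the reactant at its lowest located minimum, by 8.3 kcal/mol.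

Now for the barriers themselves, in the same order of levels, with the geometry's own level at the head of the list. One set of structures, the saddle point and the minima on both sides as optimised at B3LYP-D3(BJ)/def2-SVP, gives a barrier in electronic energy above the reactant at its lowest located minimum in the gas phase of 11.0 kcal/mol at B3LYP-D3(BJ)/def2-SVP, 22.0 kcal/mol at M06-2X/def2-TZVP, 23.5 kcal/mol at ωB97M-V/def2-TZVP and 19.3 kcal/mol at ωB97X-D/6-311+G(d,p).

There is one more question, about the far end of the path. Where does the product lie against the reactant at each of these levels? At the geometry's own level, the step has a -26.6 kcal/mol reaction energy at B3LYP-D3(BJ)/def2-SVP in the gas phase, in electronic energy, between the reactant and the product, each at its lowest located minimum. Next in the list stands a -17.6 kcal/mol reaction energy at M06-2X/def2-TZVP//B3LYP-D3(BJ)/def2-SVP in the gas phase, in electronic energy, between the reactant and the product, each at its lowest located minimum. Then comes a -16.6 kcal/mol reaction energy at ωB97M-V/def2-TZVP//B3LYP-D3(BJ)/def2-SVP in the gas phase, in electronic energy, between the reactant and the product, each at its lowest located minimum. The list closes with a -23.9 kcal/mol reaction energy at ωB97X-D/6-311+G(d,p)//B3LYP-D3(BJ)/def2-SVP in the gas phase, in electronic energy, between the reactant and the product, each at its lowest located minimum.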